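Which bonds have to change in `CCOC(=O)C[CH2:7][N+:9]#[C-:6]>>CCOC(=O)C[CH2:7][C:6]#[N:9]`?

C7-C6 has to form and C7-N9 has to break, and those two are the entire list of bonds that change. The step drawn here, read from left to right, is a rearrangement of an isocyanide to a nitrile.

Take the reactant from its reacting end. C6 is a terminal carbon: it carries a formal negative charge and has one neighbour, N9, to which it is joined by a triple bond. N9 carries a formal positive charge and has two neighbours, C6 and C7. C7 is a methylene carbon with two hydrogens. Its other carbon neighbour is a second methylene group, and that group is attached to the carbonyl carbon of an ethyl ester. Read along the chain, the atoms run C6, N9, C7, the second methylene carbon, the carbonyl carbon, then the ester oxygen with its ethyl group. The two formal charges stand on adjacent atoms and cancel, so the molecule as a whole is neutral.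

Reactant and product are isomers, with the same atoms in both. The ester group, the ethyl group and the second methylene group carry no labels, and they are drawn alike on the two sides of the arrow. C6 and N9 are joined by a triple bond on both sides as well. C7 keeps its two hydrogens and its methylene neighbour, and the one partner it exchanges is N9 for C6.

The product is a cyano compound with a new carbon-carbon single bond, C7-C6. Both formal charges are gone, C6 now bears C7 and N9, and N9 is a terminal atom with C6 as its single neighbour.

Both barriers count from the reactant at its lowest located minimum, at B3LYP-D3(BJ)/def2-SVP, with geometries and harmonic frequencies of that level, as an ideal gas at 298.15 K and 1 atm; in this class one molecule passes through the saddle point. Added here are the changes in zero-point energy and thermal enthalpy and the entropy term, which is minus the temperature times the change in entropy. 43.8 kcal/mol in electronic energy, 41.8 kcal/mol in free energy: a correction of -2.0 kcal/mol. Over 192 counted reactions of the class: a median of -1.5 kcal/mol, -1.9 kcal/mol to -1.3 kcal/mol for four in five; here it lies under that range. What to try on a further reaction of the class: take off 1.5 kcal/mol, allow a margin of 0.4 kcal/mol; at least four cases in five stayed inside that. What the median correction gives here, 42.3 kcal/mol, misses the computed 41.8 kcal/mol by 0.5 kcal/mol: outside the margin.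

How often such an estimate holds was counted on some computed cases of the class; for further cases it may hold less often.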